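In `C[S@:8](=[O:9])[CH2:5][CH2:2]C(F)(F)F>>C[S:8][OH:9].FC(F)(F)[CH:2]=[CH2:5]`, a trifluoromethyl group sits on C2 beside H2 and one further hydrogen, and S8 carries a methyl group and O9, drawn doubly bound, with a defined configuration at sulfur. As drawn, from left to right, this step is a sulfoxide syn elimination. The reactant `C[S@:8](=[O:9])[CH2:5][CH2:2]C(F)(F)F` is a sulfoxide whose chain runs from S8 through the methylene carbon C5 to C2. On the right stand two molecules. The first, `C[S:8][OH:9]`, is methanesulfenic acid, with S8 bound to the methyl group and to O9, and O9 bound to the former H2. The second, `[CH2:5]=[CH:2]C(F)(F)F`, is an alkene, with the trifluoromethyl group on C2 and C5 as its methylene end. H2 passes from C2 to O9: H2-C2 breaks and H2-O9 forms. C5-S8 breaks in the same step, S8-O9 drops to a single bond, and C2-C5 rises to a double bond. The zero of every barrier is the reactant at its lowest located minimum; the barriers told here are electronic energies, all at B3LYP-D3(BJ)/def2-SVP; a solvent model enters by single points alone, on the geometries optimised in the gas phase. This step's barrier stands at 22.9 kcal/mol in the gas phase and at 24.1 kcal/mol in a conductor-like polarizable continuum model of toluene, and the shift is +1.2 kcal/mol. With 106 steps of this class counted, the median shift of the barrier is +1.1 kcal/mol; eight of ten lie between +0.4 kcal/mol and +1.6 kcal/mol; this step is one of the counted; it lies within that span. Should a further step of the class come up, the class's rule gives that step's barrier in the conductor-like model of toluene as the one in the gas phase plus 1.1 kcal/mol; the margin that goes with the estimate is 0.7 kcal/mol (so far does the span reach from its median); the margin tells how well the one medium's barrier can stand in for the other's, nothing on the continuum model's accuracy; with 0.7 kcal/mol of margin on 1.1 kcal/mol, eight cases of ten share the sign of the shift, while its size runs from +0.4 kcal/mol to +1.6 kcal/mol. Taking this step as the case, 22.9 kcal/mol plus 1.1 kcal/mol is 24.0 kcal/mol; the barrier computed in the conductor-like model of toluene is 24.1 kcal/mol; the two lie 0.1 kcal/mol apart, inside the margin; without the 1.1 kcal/mol of the rule the gap is 1.2 kcal/mol. The def2-SVP basis is too small for the bonds of oxidised sulfur. With the geometries unchanged, a better level, ωB97M-V/def2-TZVP, gives this step a gas-phase barrier of 33.9 kcal/mol.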